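Here is what you have to account for, bond by bond: `C[CH:5]=[N+:2]=[N-:9].COC(=O)[C:8]#[N:7]>>COC(=O)[C:8]1=[N:7][N:9]=[N:2][C@@H:5]1C`. Two new bonds form, C5-C8 and N9-N7. Nothing in the drawing breaks outright. C5-N2 drops to a single bond, and C8-N7 drops to a double bond. Which atoms carry what? On the left, C8 bears the ester group and is triply bonded to N7, while C5 bears the methyl group and a hydrogen and is doubly bonded to N2. The positive charge on N2 and the negative charge on N9 are gone in the drawn product. What ring do you get? Walk around it: C5, C8, N7, N9, N2 and back to C5, a ring of five atoms in the product.

The step drawn here, read from left to right, is a 1,3-dipolar cycloaddition of a diazo compound to a nitrile.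

Where was the saddle point found? The saddle point and the minima on both sides were optimised at B3LYP-D3(BJ)/def2-SVP in the gas phase, and at that saddle point the reacting atoms form a ring of five atoms. Every other level you meet here is a single point on those same geometries. There are two of them: B3LYP-D3(BJ)/def2-TZVP, which swaps the basis set, and PBE0-D3(BJ)/def2-SVP, which swaps the density functional. Now put your questions. What happens to the barrier of this one saddle point when the basis set changes? What happens when the density functional changes? And what becomes of the energy between the two ends of the step?

Unless something else is named, an energy here is an electronic energy at B3LYP-D3(BJ)/def2-SVP in the gas phase, and a barrier is counted from the separated molecules.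

Start with the basis set. In the calculation, going from B3LYP-D3(BJ)/def2-SVP to B3LYP-D3(BJ)/def2-TZVP//B3LYP-D3(BJ)/def2-SVP, in electronic energy in the gas phase, raises the barrier, counted from the separated molecules, by 2.5 kcal/mol. Now the density functional: going from B3LYP-D3(BJ)/def2-SVP to PBE0-D3(BJ)/def2-SVP//B3LYP-D3(BJ)/def2-SVP, in electronic energy in the gas phase, lowers the barrier, counted from the separated molecules, by 1.3 kcal/mol. Those are the shifts, so what are the barriers themselves? Level by level, the barrier in electronic energy above the separated molecules in the gas phase, always with the saddle point and the minima on both sides as optimised at B3LYP-D3(BJ)/def2-SVP, comes to 7.3 kcal/mol at B3LYP-D3(BJ)/def2-SVP, 9.8 kcal/mol at B3LYP-D3(BJ)/def2-TZVP and 6.0 kcal/mol at PBE0-D3(BJ)/def2-SVP.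

And the two ends of the step? Take the levels in the same order. The geometry's own level has a reaction energy in electronic energy between the separate, relaxed molecules of the two sides at B3LYP-D3(BJ)/def2-SVP in the gas phase that comes to -19.2 kcal/mol. The single point with the other basis set gives a reaction energy in electronic energy between the separate, relaxed molecules of the two sides at B3LYP-D3(BJ)/def2-TZVP//B3LYP-D3(BJ)/def2-SVP in the gas phase that comes to -15.7 kcal/mol. The single point with the other density functional gives a reaction energy in electronic energy between the separate, relaxed molecules of the two sides at PBE0-D3(BJ)/def2-SVP//B3LYP-D3(BJ)/def2-SVP in the gas phase that comes to -27.4 kcal/mol. Outside that comparison, ωB97M-V/def2-TZVP, which benchmarks usually find more accurate, gives this step a reaction energy of -23.5 kcal/mol on the same geometries. ωB97M-V/def2-TZVP also gives this step a barrier of 10.2 kcal/mol, though it may overshoot there.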